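The question: for the step `CC(=O)[CH:1]=[N+:7]=[N-:6].C[C:2]#[C:8]C1OCCO1>>CC(=O)[C@@H:1]1[N:7]=[N:6][C:2](C)=[C:8]1C1OCCO1`, how high is the barrier at each of three levels of theory, and what does leaving the geometry's own level do to it?

Two bonds have to be made, C1-C8 and N6-C2, and no bond is lost outright. C1-N7, double in `CC(=O)[CH:1]=[N+:7]=[N-:6]`, drops to a single bond in the product. C8-C2, triple in `C[C:2]#[C:8]C1OCCO1`, is a double bond in the product. N7-N6 is drawn double on both sides. C1 carries the acetyl group and one hydrogen, N7 is the central nitrogen and N6 the terminal one. C8 carries the dioxolane ring and C2 the methyl group. The diazo carbon C1 thus bonds to the alkyne carbon C8, and the terminal nitrogen N6 bonds to C2. The new ring of the product, as drawn, holds five atoms: C1, N7, N6, C2 and C8.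

As drawn, from left to right, this step is a 1,3-dipolar cycloaddition of a diazo compound to an alkyne.

At the saddle point the reacting atoms form a ring of five atoms, and the carbonyl group on C1 is s-trans. That saddle point and the minima on both sides were optimised at B3LYP-D3(BJ)/def2-SVP. Each other level here is a single point on those geometries. What does going to ωB97M-V/def2-TZVP do to the barrier? What does going to ωB97X-D/def2-SVP do? And how high is the barrier at each level?

What follows is electronic energy at B3LYP-D3(BJ)/def2-SVP in the gas phase, with each barrier counted from the complex of the two partners, wherever nothing else is named. Take the first of the two single-point levels. Set against B3LYP-D3(BJ)/def2-SVP, ωB97M-V/def2-TZVP//B3LYP-D3(BJ)/def2-SVP raises the barrier, counted from the complex of the two partners, by 1.6 kcal/mol; both barriers are in electronic energy in the gas phase. Now the second. Set against B3LYP-D3(BJ)/def2-SVP, ωB97X-D/def2-SVP//B3LYP-D3(BJ)/def2-SVP raises the barrier, counted from the complex of the two partners, by 2.3 kcal/mol; both barriers are in electronic energy in the gas phase. With the shifts stated, the barriers themselves come next, in the same order of levels. On the geometries optimised at B3LYP-D3(BJ)/def2-SVP, the saddle point's and those of the minima on both sides, the barrier in electronic energy above the complex of the two partners in the gas phase comes to 21.6 kcal/mol at B3LYP-D3(BJ)/def2-SVP, 23.2 kcal/mol at ωB97M-V/def2-TZVP and 23.9 kcal/mol at ωB97X-D/def2-SVP.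

Now the two ends of the path, from the separate partners' complex to the ring of `CC(=O)[C@@H]1N=NC(C)=C1C1OCCO1`. The geometry's own level gives a reaction energy of -41.5 kcal/mol between the minima at the two ends of the path, in electronic energy at B3LYP-D3(BJ)/def2-SVP in the gas phase. The first single-point level gives a reaction energy of -46.0 kcal/mol between the minima at the two ends of the path, in electronic energy at ωB97M-V/def2-TZVP//B3LYP-D3(BJ)/def2-SVP in the gas phase. The second gives a reaction energy of -49.0 kcal/mol between the minima at the two ends of the path, in electronic energy at ωB97X-D/def2-SVP//B3LYP-D3(BJ)/def2-SVP in the gas phase.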